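`CC(=O)[C:6]#[N+:1][O-:7].C[C@H](Br)[CH:9]=[O:8]`

What does this nitrile oxide do with the aldehyde, and which bonds are new in the product?

Start with the ring in which the bonds change: it holds five atoms, C6, N1 and O7 from one molecule and C9 and O8 from the other, and the step as drawn is `CC(=O)[C:6]#[N+:1][O-:7].C[C@H](Br)[CH:9]=[O:8]>>CC(=O)[C:6]1=[N:1][O:7][C@H:9]([C@H](C)Br)[O:8]1`.

As drawn, from left to right, this step is a 1,3-dipolar cycloaddition of a nitrile oxide to a carbonyl group.

On the left stands the nitrile oxide `CC(=O)[C:6]#[N+:1][O-:7]`, an open chain in which C6 is triply bonded to N1, with a formal positive charge on N1 and a formal negative charge on O7. Its partner is the aldehyde `C[C@H](Br)[CH:9]=[O:8]`, whose carbon C9 is double-bonded to O8. On the right stands a single neutral molecule, `CC(=O)[C:6]1=[N:1][O:7][C@H:9]([C@H](C)Br)[O:8]1`, a cyclic compound with two oxygens, one nitrogen and two carbons in its ring. Two bonds form: C6-O8 joins the nitrile oxide carbon to the aldehyde oxygen, and O7-C9 joins the nitrile oxide oxygen to the aldehyde carbon. C6-N1 drops to a double bond, and O8-C9 drops to a single bond. The formal charges on N1 and O7 are gone in the product. The acetyl group sits on C6, and the carbon bearing the bromine sits on C9. C9 is drawn as a stereocentre in the product.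

The level is B3LYP-D3(BJ)/def2-SVP in the gas phase, for geometries and harmonic frequencies too; in this class two molecules become one; the two reaction energies told here are taken between the separate, relaxed molecules of the two sides, as the product side's energy less the reactant side's. The correction of this step is +3.9 kcal/mol: its reaction energy is -33.2 kcal/mol in electronic energy and -29.3 kcal/mol with zero-point energy. Zero-point energy is what vibrations hold even at absolute zero; two molecules end as one, so free motion has turned into further vibrations, and the product side holds more zero-point energy. Over 22,029 computed steps of every class in which two molecules become one (up to 28 non-hydrogen atoms), the middle one of the corrections is +4.5 kcal/mol; four in five stay between +3.4 kcal/mol and +5.6 kcal/mol; where no class is known, add 4.5 kcal/mol to the electronic reaction energy and keep a margin of 1.1 kcal/mol. That count is mostly of cycloadditions, though, and a whole class of any kind can lie outside its margin. Set apart as this class, 73 counted steps show a median correction of +3.8 kcal/mol, with +3.1 kcal/mol to +4.8 kcal/mol for four in five; this step lies inside that range. The class's rule gives a further step's reaction energy with zero-point energy as its electronic reaction energy plus 3.8 kcal/mol, give or take 1.0 kcal/mol (how far that range reaches from its median); the margins told here describe the correction's spread, not the reaction energy's accuracy. For this step the count of molecules alone leads to -28.7 kcal/mol, the calculation to -29.3 kcal/mol: a gap of 0.6 kcal/mol, inside the count's margin of 1.1 kcal/mol. Worked with the class's median, -33.2 kcal/mol plus 3.8 kcal/mol comes to -29.4 kcal/mol, 0.1 kcal/mol from the computed -29.3 kcal/mol, inside the class's margin of 1.0 kcal/mol; on this step the class's rule is the closer of the two. B3LYP-D3(BJ)/def2-SVP puts this step's electronic reaction energy too high: on the same geometries ωB97M-V/def2-TZVP gives -41.8 kcal/mol.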